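The bonds to make in `FC(F)(F)c1ccc([N:9]=[N+:6]=[N-:5])cc1.c1coc([C:1]#[CH:3])n1>>FC(F)(F)c1ccc(-[n:9]2[n:6][n:5][c:1](-c3ncco3)[cH:3]2)cc1` are N9-C3 and N5-C1. No bond is drawn as breaking outright. The aryl group with its trifluoromethyl group stays on N9, and the oxazole ring stays on C1. The three nitrogens of the azide and the two alkyne carbons end up in one ring of five atoms, and C3 keeps its hydrogen. As drawn, from left to right, this step is a 1,3-dipolar cycloaddition of an azide to an alkyne.

A synthetic chemist wants one number from a calculation like this: how hard is the step to push over? Which of several numbers deserves the name barrier, though? How far apart do they stand, and how much depends on the method chosen?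

The setting, unless another is named: electronic energy, ωB97M-V/def2-TZVP//B3LYP-D3(BJ)/def2-SVP, the gas phase, with a barrier measured from the separated molecules. For the saddle point of this step, the calculation gives a barrier of 19.5 kcal/mol at ωB97M-V/def2-TZVP//B3LYP-D3(BJ)/def2-SVP in the gas phase, in electronic energy, above the separated molecules. That is the starting figure for everything that comes next.

Now comes the change in the kind of energy, with the structures left alone. Counting zero-point energy, the saddle point stands at a barrier of 20.0 kcal/mol at ωB97M-V/def2-TZVP//B3LYP-D3(BJ)/def2-SVP in the gas phase, in electronic energy with zero-point energy, above the separated molecules. Enthalpy gives a barrier of 19.8 kcal/mol at ωB97M-V/def2-TZVP//B3LYP-D3(BJ)/def2-SVP in the gas phase, in enthalpy, above the separated molecules. The free energy of activation is the free-energy difference between the saddle point and the separated reactants, the quantity that governs the rate of the step. In the plain harmonic treatment the calculation arrives at a barrier of 31.2 kcal/mol at ωB97M-V/def2-TZVP//B3LYP-D3(BJ)/def2-SVP in the gas phase, in free energy (harmonic, 1 atm), above the separated molecules. Handling the low modes another way brings a barrier of 33.3 kcal/mol at ωB97M-V/def2-TZVP//B3LYP-D3(BJ)/def2-SVP in the gas phase, in free energy (low modes after Grimme, 1 atm), above the separated molecules. Changing the standard state turns the harmonic figure into a barrier of 29.3 kcal/mol at ωB97M-V/def2-TZVP//B3LYP-D3(BJ)/def2-SVP in the gas phase, in free energy (harmonic, 1 M), above the separated molecules. For the low-mode treatment, the same change gives a barrier of 31.4 kcal/mol at ωB97M-V/def2-TZVP//B3LYP-D3(BJ)/def2-SVP in the gas phase, in free energy (low modes after Grimme, 1 M), above the separated molecules. Each of these belongs to one and the same saddle point.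

Next comes the method: the geometries stay as they are, and only the energy recipe changes. With the saddle point and the minima on both sides kept as optimised at B3LYP-D3(BJ)/def2-SVP, the barrier in electronic energy above the separated molecules in the gas phase comes to 14.4 kcal/mol at B3LYP-D3(BJ)/def2-SVP, 18.4 kcal/mol at B3LYP/6-31G(d), 17.7 kcal/mol at B3LYP-D3(BJ)/def2-TZVP, 18.3 kcal/mol at ωB97X-D/def2-SVP and 19.5 kcal/mol at ωB97M-V/def2-TZVP. Read against the geometry's own method, going from B3LYP-D3(BJ)/def2-SVP to B3LYP/6-31G(d)//B3LYP-D3(BJ)/def2-SVP, in electronic energy in the gas phase, raises the barrier, counted from the separated molecules, by 4.0 kcal/mol. In the same comparison, going from B3LYP-D3(BJ)/def2-SVP to B3LYP-D3(BJ)/def2-TZVP//B3LYP-D3(BJ)/def2-SVP, in electronic energy in the gas phase, raises the barrier, counted from the separated molecules, by 3.3 kcal/mol. Likewise, going from B3LYP-D3(BJ)/def2-SVP to ωB97X-D/def2-SVP//B3LYP-D3(BJ)/def2-SVP, in electronic energy in the gas phase, raises the barrier, counted from the separated molecules, by 3.9 kcal/mol.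

Where does the step lead once the ring is closed? The product stands at a reaction energy of -64.5 kcal/mol at B3LYP-D3(BJ)/def2-SVP in the gas phase, in electronic energy, between the minima at the two ends of the path. The step ends with a reaction energy of -68.8 kcal/mol at ωB97M-V/def2-TZVP//B3LYP-D3(BJ)/def2-SVP in the gas phase, in electronic energy, between the minima at the two ends of the path.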